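Before any number, what do the drawn structures say? The reactant `C1COC([C:8]2=[CH:5][C@@H:6]3CC[C@H:2]2[C:9]3=[O:4])O1` is a bicyclic ketone. Its carbonyl carbon C9, which carries O4, forms a bridge of one atom between the two bridgehead carbons C2 and C6. On one side those bridgeheads are joined by a chain of two methylene groups, on the other by the alkene C5-C8. C8 bears a dioxolane ring, a cyclic acetal with five ring atoms; C5 bears only hydrogen. One bridgehead, C2, is thus bonded to the substituted alkene carbon, and C6 to the unsubstituted one.

What has to happen to reach the products? C9 and O4 leave as carbon monoxide, `[O+:4]#[C-:9]`, so C6-C9 breaks, C2-C9 breaks, and C9-O4 rises to a triple bond. What remains is the ring of six carbons in `C1COC([C:8]2=[CH:2]CC[CH:6]=[CH:5]2)O1`. In it C6-C5 rises to a double bond, C8-C2 rises to a double bond, and C5-C8 drops to a single bond between them. The dioxolane ring stays on C8 and is drawn the same on both sides.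

How high is the saddle point of this step, and how does that height depend on the level at which it is evaluated? A convention is needed before an energy can mean anything: what follows is electronic energy at B3LYP-D3(BJ)/def2-SVP in the gas phase wherever nothing else is named, with each barrier counted from the reactant at its lowest located minimum. The saddle point and the minima on both sides were optimised at B3LYP-D3(BJ)/def2-SVP; each other level is a single point on those structures.

The sceptic's question is then what each change of level does to the barrier. For the hybrid with the triple-zeta basis, going from B3LYP-D3(BJ)/def2-SVP to PBE0-D3(BJ)/def2-TZVP//B3LYP-D3(BJ)/def2-SVP, in electronic energy in the gas phase, raises the barrier, counted from the reactant at its lowest located minimum, by 5.4 kcal/mol. What of the two range-separated levels? In the calculation, going from B3LYP-D3(BJ)/def2-SVP to ωB97M-V/def2-TZVP//B3LYP-D3(BJ)/def2-SVP, in electronic energy in the gas phase, raises the barrier, counted from the reactant at its lowest located minimum, by 4.4 kcal/mol. Finally, going from B3LYP-D3(BJ)/def2-SVP to ωB97X-D/def2-TZVP//B3LYP-D3(BJ)/def2-SVP, in electronic energy in the gas phase, raises the barrier, counted from the reactant at its lowest located minimum, by 6.4 kcal/mol.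

With the shifts known, what are the barriers themselves, in the same order? The loss of carbon monoxide starts from a barrier in electronic energy above the reactant at its lowest located minimum at B3LYP-D3(BJ)/def2-SVP in the gas phase that comes to 32.2 kcal/mol. The single point on the same structures yields a barrier in electronic energy above the reactant at its lowest located minimum at PBE0-D3(BJ)/def2-TZVP//B3LYP-D3(BJ)/def2-SVP in the gas phase that comes to 37.6 kcal/mol. Next stands a barrier in electronic energy above the reactant at its lowest located minimum at ωB97M-V/def2-TZVP//B3LYP-D3(BJ)/def2-SVP in the gas phase that comes to 36.6 kcal/mol. The remaining level returns a barrier in electronic energy above the reactant at its lowest located minimum at ωB97X-D/def2-TZVP//B3LYP-D3(BJ)/def2-SVP in the gas phase that comes to 38.6 kcal/mol.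

And where do the separated products lie relative to the ketone? At the geometry's own level the computed result is a 10.2 kcal/mol reaction energy in electronic energy between the separate, relaxed molecules of the two sides at B3LYP-D3(BJ)/def2-SVP in the gas phase. The next level has a 16.7 kcal/mol reaction energy in electronic energy between the separate, relaxed molecules of the two sides at PBE0-D3(BJ)/def2-TZVP//B3LYP-D3(BJ)/def2-SVP in the gas phase. Then comes a 7.5 kcal/mol reaction energy in electronic energy between the separate, relaxed molecules of the two sides at ωB97M-V/def2-TZVP//B3LYP-D3(BJ)/def2-SVP in the gas phase. The series closes with a 9.3 kcal/mol reaction energy in electronic energy between the separate, relaxed molecules of the two sides at ωB97X-D/def2-TZVP//B3LYP-D3(BJ)/def2-SVP in the gas phase.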